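Notes to self on one step. The forecaster could see the structures, the bonds that change, the level and the medium. It could see no number of the calculation.

The reaction as drawn: `[nH]1c[c:3](c2ccccc21)[CH:4]N1C(=O)C=CC1=O.O=C([CH:7]=[CH2:1])OC>>c1c2c([nH]c[c:3]2[C@@H:4]([CH2:1][CH:7]C(=O)OC)N2C(=O)C=CC2=O)ccc1`.

The step is an attack of a carbon radical on an alkene bearing an acceptor group.

In the substrate the radical carbon C4 is bonded to the imide nitrogen and to C3 of the indole ring. In the methyl acrylate C1 is the methylene end and C7 bears the ester group. C4-C1 forms, C1-C7 falls to a single bond, and the unpaired electron is drawn on C7 in the product.

The forecaster reasoned that C4 was a strongly stabilized radical, with its spin delocalized into the indole ring through C3. It reasoned that addition would lose much of this delocalization and that the ester group would regain only modest stabilization at C7. The step should therefore be only moderately exothermic, and the barrier should be higher than for a simple alkyl radical. The forecaster argued that charge transfer from the indole toward the ester would lower the transition state, and it thought the imide would temper this a little. The forecaster also reasoned that in the gas phase the methyl acrylate could stack on the rings of the substrate or interact with the hydrogen on the indole nitrogen, and it expected this binding to be lost in part at the transition state, raising the barrier. The forecaster expected a stabilized radical and a mildly downhill step to give a transition state somewhat later than for reactive alkyl radicals, though with a long forming bond.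

Now the calculation.

The neural network potential OrbMol v2 supplied both geometries and energies.

For these notes, gas-phase electronic energy is meant, measured from the complex of both partners.

How high is the step? The calculation gives a 10.3 kcal/mol barrier. The blind guess of 13.0 kcal/mol for the barrier was 2.7 kcal/mol too high. The start is one located arrangement of the partners, in one conformer, which need not be the lowest.

The step comes with a reaction energy that comes to -12.2 kcal/mol from one end of the path to the other.

Next, the bonds. For the alkene bond the optimised structures show a C1-C7 distance of 1.32 Å at the reactant end, a C1-C7 distance of 1.36 Å at the saddle point and a C1-C7 distance of 1.48 Å at the end of the path. The link from the radical carbon into the indole ring comes to a C4-C3 distance of 1.40 Å in the path's first minimum, a C4-C3 distance of 1.43 Å at the saddle point and a C4-C3 distance of 1.50 Å in the path's last minimum.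

One bond remains, the new one: the computed structures give C4-C1 of length 1.55 Å at the end of the path and a C4-C1 distance of 2.16 Å at the saddle. The guess of 2.23 Å for C4-C1 came out 0.07 Å too long. The potential aims to copy ωB97M-V in def2-TZVPD.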